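Question: for the fragmentation `C=[C:8]([C:3](C)=O)[CH3:6]>>C[CH:3]=O.C=[C:8]=[CH2:6]`, how high is the barrier, and how far has each changing bond come at the saddle point?

The forecaster thought first of a hydrogen shift squeezed into a small ring. It reasoned that a transfer through four centres would be intrinsically difficult and should carry a very high barrier. The forecaster argued that the carbonyl carbon could ease the transfer a little by taking up the hydrogen as an electrophilic centre. The forecaster mistakenly judged the methyl group, which is in fact allylic, to be an unactivated source of hydrogen. It reasoned further that the products should cost energy, since a cumulated diene would replace the conjugated enone of the reactant. From that energy cost the forecaster inferred a late transition state. The carbon-carbon bond that breaks was expected to be stretched beyond a normal single bond, and the hydrogen was expected to be more than midpoint between its two carbons. The barrier was guessed by adding the difficulty of the four-centre transfer to the expected cost of the products.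

The structures themselves say the following. The reactant is `C=[C:8]([C:3](C)=O)[CH3:6]`, in which C8 carries the acetyl carbon C3, the methyl carbon C6 and a terminal methylene group. The products are `C[CH:3]=O` and `C=[C:8]=[CH2:6]`. Between these pictures C3-H6 forms, C6-H6 breaks and C3-C8 breaks, while C6-C8 rises to a double bond. The reacting atoms H6, C6, C8 and C3 form a ring of four atoms at the transition state.

Bond orders (Wiberg, IAO basis) and IAO charges are ours, at B3LYP-D3(BJ)/def2-SVP on the geometries of the RGD1 data set. The saddle point and the energies are that set's own: electronic energies at B3LYP-D3/TZVP in the gas phase, each side as the set optimised it, each molecule on its own. The set assigned the saddle point to this reaction with a trained classifier, and it reports no path followed from it at a DFT level.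

The hydrogen comes first in the answer. The optimised saddle point has a C3-H6 distance of 1.22 Å at the transition state and a C6-H6 distance of 1.78 Å. On the bond from the methyl carbon to the hydrogen: the forecast of 1.40 Å for C6-H6 is 0.38 Å shorter than the calculated value. The carbon-carbon bond to the acetyl group is next, and the same geometry shows a C3-C8 distance of 1.68 Å. For this distance, the forecast of 2.15 Å for C3-C8 is 0.47 Å longer than the calculated value.

The bond orders describe the same picture in another measure. The analysis finds C3-H6 with a bond order of 0.66 and C6-H6 with a bond order of 0.19. It also finds C3-C8 with a bond order of 0.67 and C6-C8 with a bond order of 1.22. Expressed as shares of each bond's change, C3-H6 has made 74% of its change in bond order, and C6-H6 has made 80% of its change in bond order. For the carbon-carbon bond, C3-C8 has made 33% of its change in bond order. At the transition state, C6-H6 is further along than C3-C8. Over the whole set, the three forming and breaking bonds have made 62% of their change in bond order on average at the transition state. The same analysis assigns a synchronicity of 0.77 at the transition state. As to where the saddle point lies between the two sides, the blind forecast that the transition state would be late holds: the transition state is late.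

The energies complete the answer. The fragmentation comes with a 40.2 kcal/mol reaction energy. For the back reaction the data set has a 56.1 kcal/mol reverse barrier above the separate products. In the forward direction the calculation gives a 96.3 kcal/mol barrier above the reactant. Regarding this height, the blind forecast of 84.0 kcal/mol for the barrier lies 12.3 kcal/mol under the calculated value.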